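We begin by asking which groups sit on the reacting atoms in `C/[CH:9]=[CH:8]/[CH:1]=[CH:3]/Cl.CCOC[CH:5]=[O:4]>>CCOC[C@@H:5]1[C@@H:3](Cl)[CH:1]=[CH:8][C@@H:9](C)[O:4]1`. C3 carries a chlorine, C9 carries a methyl group, and C5, the aldehyde carbon, carries an ethoxymethyl chain. O4 is the aldehyde oxygen. C1 and C8 stand between the two diene ends, each with one hydrogen. On the board, C3-C5 forms and C9-O4 forms, and these two new bonds close a six-membered ring in the product. C1-C8 rises to a double bond. C3-C1, C8-C9 and C5-O4 each drop to a single bond.

As drawn, from left to right, this step is a hetero-Diels-Alder reaction of a diene with a heterodienophile.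

The saddle point and the minima on both sides were optimised at B3LYP-D3(BJ)/def2-SVP, and every other level is a single point on those geometries. At the saddle point the reacting atoms form a ring of six atoms, and the shape is exo. So we have three questions for the board. How far does the barrier shift when we leave the geometry's own level? How high is it at each level? And what reaction energy does each level give?

What follows is electronic energy at B3LYP-D3(BJ)/def2-SVP in the gas phase, with each barrier counted from the separated molecules, wherever nothing else is named.

We take the three levels that share one basis set, then the two that share another. What happens at B3LYP-D3(BJ)/def2-TZVP, where the basis set alone is new? With B3LYP-D3(BJ)/def2-SVP as the reference, B3LYP-D3(BJ)/def2-TZVP//B3LYP-D3(BJ)/def2-SVP gives a barrier, counted from the separated molecules, that is 4.9 kcal/mol higher, in electronic energy in the gas phase. On that same basis set, what of PBE0-D3(BJ)/def2-TZVP? With B3LYP-D3(BJ)/def2-SVP as the reference, PBE0-D3(BJ)/def2-TZVP//B3LYP-D3(BJ)/def2-SVP gives a barrier, counted from the separated molecules, that is 2.9 kcal/mol higher, in electronic energy in the gas phase. And ωB97M-V/def2-TZVP? With B3LYP-D3(BJ)/def2-SVP as the reference, ωB97M-V/def2-TZVP//B3LYP-D3(BJ)/def2-SVP gives a barrier, counted from the separated molecules, that is 6.7 kcal/mol higher, in electronic energy in the gas phase. Now we turn to the other basis set, and to M06-2X/6-311+G(d,p). With B3LYP-D3(BJ)/def2-SVP as the reference, M06-2X/6-311+G(d,p)//B3LYP-D3(BJ)/def2-SVP gives a barrier, counted from the separated molecules, that is 5.3 kcal/mol higher, in electronic energy in the gas phase. The pair closes with ωB97X-D/6-311+G(d,p). With B3LYP-D3(BJ)/def2-SVP as the reference, ωB97X-D/6-311+G(d,p)//B3LYP-D3(BJ)/def2-SVP gives a barrier, counted from the separated molecules, that is 7.2 kcal/mol higher, in electronic energy in the gas phase.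

Now we write down the barriers themselves, in the same order of levels, with the reference at the head. The reference line reads as a 16.9 kcal/mol barrier at B3LYP-D3(BJ)/def2-SVP in the gas phase, in electronic energy, above the separated molecules. Beneath it we write a 21.8 kcal/mol barrier at B3LYP-D3(BJ)/def2-TZVP//B3LYP-D3(BJ)/def2-SVP in the gas phase, in electronic energy, above the separated molecules. Next stands a 19.8 kcal/mol barrier at PBE0-D3(BJ)/def2-TZVP//B3LYP-D3(BJ)/def2-SVP in the gas phase, in electronic energy, above the separated molecules. Then comes a 23.6 kcal/mol barrier at ωB97M-V/def2-TZVP//B3LYP-D3(BJ)/def2-SVP in the gas phase, in electronic energy, above the separated molecules. The other basis set opens with a 22.2 kcal/mol barrier at M06-2X/6-311+G(d,p)//B3LYP-D3(BJ)/def2-SVP in the gas phase, in electronic energy, above the separated molecules. The column ends with a 24.1 kcal/mol barrier at ωB97X-D/6-311+G(d,p)//B3LYP-D3(BJ)/def2-SVP in the gas phase, in electronic energy, above the separated molecules.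

That leaves the two ends of the path, in a second column with the same order. At the head the calculation has a reaction energy of -28.4 kcal/mol at B3LYP-D3(BJ)/def2-SVP in the gas phase, in electronic energy, between the separate, relaxed molecules of the two sides. Beneath it stands a reaction energy of -20.4 kcal/mol at B3LYP-D3(BJ)/def2-TZVP//B3LYP-D3(BJ)/def2-SVP in the gas phase, in electronic energy, between the separate, relaxed molecules of the two sides. The next line carries a reaction energy of -29.1 kcal/mol at PBE0-D3(BJ)/def2-TZVP//B3LYP-D3(BJ)/def2-SVP in the gas phase, in electronic energy, between the separate, relaxed molecules of the two sides. We then add a reaction energy of -28.7 kcal/mol at ωB97M-V/def2-TZVP//B3LYP-D3(BJ)/def2-SVP in the gas phase, in electronic energy, between the separate, relaxed molecules of the two sides. On the other basis set we write a reaction energy of -30.2 kcal/mol at M06-2X/6-311+G(d,p)//B3LYP-D3(BJ)/def2-SVP in the gas phase, in electronic energy, between the separate, relaxed molecules of the two sides. The column closes with a reaction energy of -27.8 kcal/mol at ωB97X-D/6-311+G(d,p)//B3LYP-D3(BJ)/def2-SVP in the gas phase, in electronic energy, between the separate, relaxed molecules of the two sides.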